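`C[C:7](=[CH2:3])[O:5][CH2:2]/[CH:6]=[CH:9]/c1ccccc1Cl`

What is the barrier of the step below, and on what does its value depend?

As drawn, C7 carries a methyl group, a double bond to the methylene end C3 and a single bond to O5. O5 is bonded to the methylene C2, and C2 is bonded to C6. C6 has a double bond to C9, and C9 bears an ortho-chlorophenyl group. The step reads `C[C:7](=[CH2:3])[O:5][CH2:2]/[CH:6]=[CH:9]/c1ccccc1Cl>>C[C:7]([CH2:3][C@@H:9](c1ccccc1Cl)[CH:6]=[CH2:2])=[O:5]`. The new bond C3-C9 forms and O5-C2 breaks. C7-O5 rises to a double bond and C2-C6 rises to a double bond, while C3-C7 drops to a single bond and C6-C9 drops to a single bond. As drawn, from left to right, this step is a Claisen-type [3,3]-sigmatropic rearrangement of an allyl vinyl or allyl aryl ether, sulfide or amine. The reacting atoms form a ring of six atoms, and its shape at the transition state is a chair.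

The forecaster reasoned that the ortho-chlorophenyl group on C9 should ease the saddle point and lower the barrier modestly. It expected the methyl group on C7 to lower the barrier slightly too. It reasoned that breaking up the conjugation of the alkene with the ring would cost something at the saddle point. For the overall step, the forecaster reasoned that gaining a carbonyl double bond and a new carbon-carbon single bond should make it strongly exothermic. The lost conjugation and the new benzylic stereocentre should trim that gain somewhat.

A number needs a convention: barriers are counted from the reactant at its lowest located minimum; unless something else is named they are given in electronic energy, in the gas phase, at ωB97M-V/def2-TZVP//B3LYP-D3(BJ)/def2-SVP. The calculation gives a 31.6 kcal/mol barrier in electronic energy above the reactant at its lowest located minimum at ωB97M-V/def2-TZVP//B3LYP-D3(BJ)/def2-SVP in the gas phase. The blind forecast of 28.0 kcal/mol for the barrier in electronic energy above the reactant at its lowest located minimum at ωB97M-V/def2-TZVP//B3LYP-D3(BJ)/def2-SVP in the gas phase came out 3.6 kcal/mol too low.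

A second starting point exists, and there the calculation has a 28.3 kcal/mol barrier in electronic energy above the minimum at the reactant end of the path at ωB97M-V/def2-TZVP//B3LYP-D3(BJ)/def2-SVP in the gas phase.

Now the level of theory: the barrier in electronic energy above the reactant at its lowest located minimum in the gas phase, always with the saddle point and the minima on both sides as optimised at B3LYP-D3(BJ)/def2-SVP, comes to 25.7 kcal/mol at B3LYP-D3(BJ)/def2-SVP, 24.3 kcal/mol at B3LYP-D3(BJ)/6-31G(d), 33.3 kcal/mol at ωB97X-D/def2-SVP and 31.6 kcal/mol at ωB97M-V/def2-TZVP. Two of these levels can also be read as shifts. Set against B3LYP-D3(BJ)/def2-SVP, B3LYP-D3(BJ)/6-31G(d)//B3LYP-D3(BJ)/def2-SVP lowers the barrier, counted from the reactant at its lowest located minimum, by 1.4 kcal/mol, both in electronic energy in the gas phase. Set against B3LYP-D3(BJ)/def2-SVP, ωB97X-D/def2-SVP//B3LYP-D3(BJ)/def2-SVP raises the barrier, counted from the reactant at its lowest located minimum, by 7.6 kcal/mol, both in electronic energy in the gas phase.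

The step ends at the product `[CH2:2]=[CH:6][C@@H:9]([CH2:3][C:7](C)=[O:5])c1ccccc1Cl`, where C9 bears the ortho-chlorophenyl group and C7 is a ketone carbon. The path has a -19.8 kcal/mol reaction energy in electronic energy between the minima at the two ends of the path at ωB97M-V/def2-TZVP//B3LYP-D3(BJ)/def2-SVP in the gas phase. It also has a -17.5 kcal/mol reaction energy in electronic energy between the minima at the two ends of the path at B3LYP-D3(BJ)/def2-SVP in the gas phase. The step shows a -17.8 kcal/mol reaction energy in electronic energy between the separate, relaxed molecules of the two sides at ωB97M-V/def2-TZVP//B3LYP-D3(BJ)/def2-SVP in the gas phase. The blind forecast of -17.0 kcal/mol for the reaction energy in electronic energy between the separate, relaxed molecules of the two sides at ωB97M-V/def2-TZVP//B3LYP-D3(BJ)/def2-SVP in the gas phase came out 0.8 kcal/mol too high, which counts as a hit.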